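Take the reaction as drawn, and keep your eye on the labels: `CC(C)(C)/[C:5](=[N:7]\C)[N:2]=[N+:4]=[N-:3]>>CC(C)(C)[c:5]1[n:7](C)[n:3][n:4][n:2]1`. What sits on the reacting atoms? C5 carries a tert-butyl group. N7 carries a methyl group. Between these two stands a double bond, so you are looking at a carbon and a nitrogen that each hold one alkyl group. And the third bond of C5? It goes to N2, the inner nitrogen of an azide group, a chain of three nitrogens that runs N2, N4, N3 and is joined by double bonds as drawn. N4 bears the formal plus charge and N3 the formal minus charge. N3 is the open end of that chain, with nothing on it beyond N4. None of the atoms C5, N7, N2, N4 and N3 bears a hydrogen, on either side of the arrow.

The step drawn here, read from left to right, is an azide-tetrazole ring closure.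

What does this ask of the bonds? Follow the atoms from the left-hand structure to the right-hand one. The open end of the azide group meets the nitrogen that carries the methyl group: N7-N3 forms, and it is the one new bond of the step. Which bond breaks? None, as drawn: every link of the reactant is still there in the product. The reactant holds no ring. The product holds a ring of five atoms, one carbon and four nitrogens. Now write the product's ring with localised double bonds. N7-C5 and N2-N4 each drop to a single bond, and C5-N2 rises to a double bond. Where have the groups gone? The tert-butyl group stays on C5 and the methyl group stays on N7, and these two atoms are neighbours in the ring of the product. N7 now has three bonds to other heavy atoms: one to the carbon of its methyl group, one to C5 and one to N3. And the formal charges? The product is drawn with none, at any atom.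

A bond's progress is the share made of its change in Wiberg bond order from end to end of the path; the energies, electronic, in the gas phase, at B3LYP-D3(BJ)/def2-SVP, count from the minimum at the reactant end of the path. The step has a barrier of 11.7 kcal/mol and a reaction energy of -20.3 kcal/mol. At the saddle point N7-N3 measures 2.23 Å (bond order 0.30). There the forming bond has come 21% of its way; in its class, 382 steps computed alike, the median is 36% and eight of ten lie between 23% and 39%: this step lies under the lower end of that span. Cut in two at their median reaction energy, +0.9 kcal/mol, these steps part so: the half with the lower reaction energies has its saddle points at a median of 25%, the other half at 38%: in this class the bonds have come less far at the saddle points of the steps with the lower reaction energies; this step is of the half with the lower reaction energies. Three classes computed alike, in the order of their median reaction energies, each with that median and with the median of how far the bonds have come at its saddle points: a 1,3-dipolar cycloaddition of a nitrile ylide to an alkyne, 46 steps: -91.5 kcal/mol, 16%; a 6 pi electrocyclic ring closure, 174 steps: -22.7 kcal/mol, 40%; this step's class, 382 steps: +0.9 kcal/mol, 36%. On a next step of this step's class allow for 13 points to either side of the class's median: eight of ten or more of its steps lie within that; less far the lower that next step's reaction energy. At the more reliable ωB97M-V/def2-TZVP the median reaction energy for this step's class would be about -5 kcal/mol in place of +0.9 kcal/mol, so over half of the steps counted for it are downhill, not uphill.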